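The reactant is an open chain: an imine carbon bound to the inner carbon of a terminal methylene unit, which in turn is bound to an enol carbon bearing the hydroxyl group; that enol carbon is doubly bonded to a carbon with two methyl groups.

`[H]/N=[CH:9]\[C:8](=C)[C:4](O)=[C:5](C)C>>[H]/N=[CH:9]\[C:5](C)(C)[C:4](O)=[C:8]=C`

The imine group changes its place of attachment: C5-C9 forms and C8-C9 breaks, within a ring of four reacting atoms, and the product is drawn as an allene.

Bond by bond, the Wiberg order (IAO basis, at B3LYP-D3(BJ)/def2-SVP) at the reactant end of the path, then at the transition state, then at the product end: C5-C9 0.01, 0.38, 0.95; C8-C9 1.04, 0.38, 0.02; C4-C8 1.02, 1.19, 1.81; C4-C5 1.72, 1.20, 0.96.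

C9 is the imine carbon, and both of its changing bonds are single bonds to carbon in the drawings. In the calculation, among the bonds that form or break the one furthest along at the transition state is C8-C9, which breaks, at 65% of its change in bond order; the one least far along is C5-C9, which forms, at 39%.

A synchronicity of 1 would mean that the bonds that form or break (C5-C9 and C8-C9) have all gone through the same share of their change in bond order at the transition state; it is 0.75, and the bonds that only change their order are not counted in it.

The IAO charges on the labelled atoms, at B3LYP-D3(BJ)/def2-SVP, in e, again at the reactant end of the path, the transition state and the product end: C9 0.04, 0.10, 0.05; C8 -0.05, -0.19, -0.09; C4 0.16, 0.26, 0.16; C5 -0.03, -0.04, 0.01.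

C8 is the carbon that carries the terminal methylene group and becomes the central atom of the allene. According to the computed charges, the largest shift toward negative charge among the labelled atoms on the way to the transition state is C8's: 0.14 e.

C4 is the carbon that bears the hydroxyl group, and it sits between C8 and the dimethyl-substituted carbon C5. At this atom the picture is the following one: among the labelled atoms C4 has become more positive by 0.10 e on the way to the transition state, more than any other.

The Wiberg orders of an atom's own changing bonds, summed at the reactant end of the path, then at the transition state, then at the product end: C8 (C8-C9 and C4-C8): 2.06, 1.57, 1.83, with its lowest value at the transition state; C4 (C4-C8 and C4-C5): 2.74, 2.39, 2.77, with its lowest value at the transition state.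

For the migration of the imine group from C8 to C5 the calculation finds a barrier of 84.5 kcal/mol in electronic energy above the minimum at the reactant end of the path at ωB97M-V/def2-TZVP//B3LYP-D3(BJ)/def2-SVP in the gas phase.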